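`C[c:4]1[n:6][n:8][n:2](C(F)F)[n:7]1`

Look at the reacting atoms as drawn: C4 carries a methyl group, and N2 carries a difluoromethyl group. Here is the step: `C[c:4]1[n:6][n:8][n:2](C(F)F)[n:7]1>>C[C:4]#[N+:7][N-:2]C(F)F.[N:6]#[N:8]`. As drawn, from left to right, this step is a loss of dinitrogen from a 2-substituted tetrazole to a nitrile imine.

What do you have on the left? One molecule, `C[c:4]1[n:6][n:8][n:2](C(F)F)[n:7]1`, a five-membered ring of one carbon and four nitrogens. What do you have on the right? Two molecules: the nitrile imine `C[C:4]#[N+:7][N-:2]C(F)F` and dinitrogen, `[N:6]#[N:8]`. Which bonds are gone? Two of them: C4-N6 breaks and N2-N8 breaks. Where does that leave the ring? Open, with C4 and N2 as the two ends of a chain through N7, while N6 and N8 depart as the dinitrogen molecule. Which bonds are new? You will find no bond between atoms that were apart on the left. N8-N6 is drawn as a triple bond on the right, and C4-N7 is drawn as one too. And the formal charges? The neutral ring gives a chain with plus on N7 and minus on N2.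

Everything here is at B3LYP-D3(BJ)/def2-SVP in the gas phase, the geometries and harmonic frequencies too; both reaction energies are taken between the separate, relaxed molecules of the two sides, the reactant side's energy being taken off the product side's; the class is one in which one molecule becomes two; free energies are for ideal gases at 298.15 K, each species at 1 atm. The correction of this step is -17.6 kcal/mol: its reaction energy is 16.1 kcal/mol in electronic energy and -1.5 kcal/mol in free energy. -14.5 kcal/mol is the entropy term by itself: splitting one molecule into two trades vibration for translation and rotation; the remaining -3.1 kcal/mol of the correction comes from zero-point energy and thermal enthalpy. Taking every class together, over 8,144 computed steps in which one molecule becomes two, none larger than 24 non-hydrogen atoms, -15.1 kcal/mol is the median correction, and from -17.1 kcal/mol to -13.3 kcal/mol lie four in five; so a step of no known class is estimated by its electronic reaction energy less 15.1 kcal/mol, with 2.0 kcal/mol as the margin. The margin is too narrow for some kinds of splitting, though, which take off about 18 kcal/mol. Among 274 counted steps of this class the median correction is -16.5 kcal/mol; -17.2 kcal/mol to -15.7 kcal/mol holds four in five; the step told here stands under that range. With the class known, take 16.5 kcal/mol off a further step's electronic reaction energy to get the one in free energy, with a margin of 0.8 kcal/mol (how far that range reaches from its median); it is the correction's spread that the margin measures: how accurate the reaction energy is at this level is another matter. On this step the coarser rule gives 1.0 kcal/mol against -1.5 kcal/mol computed: 2.5 kcal/mol apart, outside the coarser rule's margin of 2.0 kcal/mol. By the class's median, 16.1 kcal/mol less 16.5 kcal/mol, the estimate for this step is -0.4 kcal/mol: a gap of 1.1 kcal/mol to the computed -1.5 kcal/mol, outside the class's margin of 0.8 kcal/mol; the nearer estimate is the class's. B3LYP-D3(BJ)/def2-SVP puts this step's electronic reaction energy too high: on the same geometries ωB97M-V/def2-TZVP gives +14.1 kcal/mol.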